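The bonds of this case change inside a ring of five atoms, three of them from `[CH:1]#[N+:3][NH-:6]` (C1, N3, N6) and two from `CCC(=O)[C:5](C)=[CH2:8]` (C5, C8). The three-atom unit has N3 in the middle, with a formal positive charge, and N6 at one end, with a formal negative charge and one hydrogen. C1, at the other end, also has one hydrogen and a triple bond to N3. The other molecule joins C5 and C8 by a double bond. C8 is a bare methylene end, while C5 carries a methyl group and the carbonyl group of an ethyl ketone chain.

Two ends on one side and two on the other can pair in two ways, and that is the fork of this case. In the substituted carbon at carbon path, C1-C5 and N6-C8 form: `[CH:1]#[N+:3][NH-:6].CCC(=O)[C:5](C)=[CH2:8]>>CCC(=O)[C@@:5]1(C)[CH:1]=[N:3][NH:6][CH2:8]1`. In the substituted carbon at nitrogen path, C1-C8 and N6-C5 form: `[CH:1]#[N+:3][NH-:6].CCC(=O)[C:5](C)=[CH2:8]>>CCC(=O)[C@@:5]1(C)[NH:6][N:3]=[CH:1][CH2:8]1`. The names say where C5 ends up: bonded to C1 in the product `CCC(=O)[C@@:5]1(C)[CH:1]=[N:3][NH:6][CH2:8]1`, bonded to N6 in the product `CCC(=O)[C@:5]1(C)[CH2:8][CH:1]=[N:3][NH:6]1`. Each product is a five-membered ring holding a carbon-nitrogen double bond and a nitrogen-nitrogen single bond. C5-C8 drops to a single bond on either path, and C1-N3, drawn triple in the reactant, stands double in both products.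

Throughout this discussion, by bond order is meant the Wiberg bond order in the IAO basis, at B3LYP-D3(BJ)/def2-SVP. Three things are open. How far have the new bonds come at each transition state? How high is each barrier? And in what do the two transition states differ, beyond the pairing of the atoms?

Both optimised structures hold the reacting atoms in that ring of five, and in both the non-reacting carbonyl group on C5 is s-cis, its oxygen on the same side of its bond to C5 as the double bond C5-C8. Taking the paths in turn, C1-C5 stands at 22% of its change in bond order at the transition state of the substituted carbon at carbon path, and N6-C8 stands at 30% of its change in bond order. For the pairing that bonds C5 to N6, C1-C8 stands at 29% of its change in bond order at the transition state of the substituted carbon at nitrogen path, and N6-C5 stands at 15% of its change in bond order.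

For the energies, the level is ωB97M-V/def2-TZVP//B3LYP-D3(BJ)/def2-SVP in the gas phase, the energies are given in electronic energy and a barrier is counted from the separated molecules, unless something else is named. The two paths can now be set side by side: from the substituted carbon at nitrogen path to the substituted carbon at carbon path the barrier in electronic energy above the separated molecules at ωB97M-V/def2-TZVP//B3LYP-D3(BJ)/def2-SVP in the gas phase goes up by 2.9 kcal/mol, from 4.1 kcal/mol to 7.0 kcal/mol. The substituted carbon at nitrogen path is favoured over the substituted carbon at carbon path, of the paths computed.

Where on each path do the transition states stand? The transition state is early in both paths. And how much of the bond change have they made? The mean share of their change in bond order that the two forming bonds have made at the transition state of the substituted carbon at nitrogen path, 22%, and that at the transition state of the substituted carbon at carbon path, 26%, are about the same. How evenly do the two new bonds of each ring share that change? The synchronicity at the transition state of the substituted carbon at carbon path, 0.84, is larger than that at the transition state of the substituted carbon at nitrogen path, 0.69.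

Turning from the transition states to the products, the reaction energy in electronic energy between the separate, relaxed molecules of the two sides at ωB97M-V/def2-TZVP//B3LYP-D3(BJ)/def2-SVP in the gas phase on the substituted carbon at nitrogen path, -67.3 kcal/mol, is lower than that on the substituted carbon at carbon path, -64.6 kcal/mol. The same two transition states also have barriers at the level of the geometry optimisation, and there the barrier in electronic energy above the separated molecules at B3LYP-D3(BJ)/def2-SVP in the gas phase on the substituted carbon at nitrogen path, -0.3 kcal/mol, is lower than that on the substituted carbon at carbon path, 3.4 kcal/mol.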